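`c1ccc([C:5]#[N+:1][CH2-:6])cc1.Clc1cccc([C:2]#[CH:4])c1>>Clc1cccc([C:2]2=[CH:4][CH2:6][N:1]=[C:5]2c2ccccc2)c1`

`c1ccc([C:5]#[N+:1][CH2-:6])cc1.Fc1c(F)c(F)c([C:2]#[CH:4])c(F)c1F>>Fc1c(F)c(F)c([C:2]2=[CH:4][CH2:6][N:1]=[C:5]2c2ccccc2)c(F)c1F`

Each of the two reactions drawn here, read from left to right, is a 1,3-dipolar cycloaddition of a nitrile ylide to an alkyne.

The single change between the two structures is the aryl group on C2. In the 3-chlorophenyl member that group is a benzene ring with one chlorine, meta to the ring carbon bonded to C2; in the pentafluorophenyl member it is a benzene ring with fluorine on all five remaining ring carbons. C2 is an atom that gains a bond, so the changed group stands directly on a reacting atom. The nitrile ylide is the same in both members: C5 carries a phenyl group and is triple-bonded to N1, which bears the formal positive charge, and N1 is bonded to the methylene carbon C6, which bears the formal negative charge. The alkyne has C2 triple-bonded to C4, and C4 carries one hydrogen. Two bonds form in both reactions: C5-C2 and C6-C4. None breaks as drawn. C2-C4, triple in the alkyne, is a double bond in the product, and the triple bond between carbon and nitrogen in the ylide is a double bond there as well. Each product holds a five-membered ring of four carbons and one nitrogen. Round this ring the atoms run C2, C4, C6, N1, C5. The phenyl group stays on C5, the changed aryl group stays on C2, and C4 keeps its hydrogen. C6 and N1 carry no formal charge in the neutral products.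

The energies at both levels rest on the geometries optimised at B3LYP-D3(BJ)/def2-SVP; every barrier below is an electronic energy in the gas phase; for either member a barrier is the height above the separated molecules; no lower barrier is named where the two lie within 1.0 kcal/mol.

At M06-2X/def2-TZVP the barrier is 6.5 kcal/mol for the 3-chlorophenyl member and 3.2 kcal/mol for the pentafluorophenyl member; between the two lies a gap of 3.3 kcal/mol, the pentafluorophenyl member being the lower.

The 3-chlorophenyl member comes to a barrier of 7.2 kcal/mol at ωB97M-V/def2-TZVP, the pentafluorophenyl member to one of 4.1 kcal/mol: the two lie 3.1 kcal/mol apart, and the pentafluorophenyl member has the lower barrier.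

The barriers move by +0.7 kcal/mol for the 3-chlorophenyl member and by +0.9 kcal/mol for the pentafluorophenyl member between M06-2X/def2-TZVP and ωB97M-V/def2-TZVP; the gap, the pentafluorophenyl member's barrier less the 3-chlorophenyl member's, goes from -3.3 kcal/mol to -3.1 kcal/mol: a move of 0.2 kcal/mol.

Taking the counted pairs of the class together, 173 pairs of 185 reactions, the same change of level moves a barrier by 0.4 kcal/mol in the median and a pair's gap by 0.2 kcal/mol, sizes without sign; eight of ten gaps move by 0.3 kcal/mol or less; 101 of the pairs have a gap that is called at M06-2X/def2-TZVP: at ωB97M-V/def2-TZVP the order is kept in 97 of these, turned round in none and too close to call in 4; this pair is one of those counted.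

When a further pair of the class is taken up, the gap at M06-2X/def2-TZVP stands for the gap at ωB97M-V/def2-TZVP, give or take 0.3 kcal/mol in eight cases of ten; the barriers themselves move at least twice as far: 0.4 kcal/mol in the median against 0.2 kcal/mol; how true either level is lies outside these numbers.

Worked on this pair: a move of 0.2 kcal/mol, within the 0.3 kcal/mol that eight of ten keep; the pair's order holds: the pentafluorophenyl member has the lower barrier at M06-2X/def2-TZVP and at ωB97M-V/def2-TZVP.

How often such an estimate holds was counted on some computed cases of the class; for further cases it may hold less often.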